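`C[C@H]1C[C@H:5]1[CH:1]=O`

The ring of reacting atoms at the saddle point has four members, H5, C5, C1 and H1, and they come from this reaction: `C[C@H]1C[C@H:5]1[CH:1]=O>>C[C@H]1C[C:5]1=[C:1]=O.[H][H]`.

What do the drawn structures say about these atoms? The reactant `C[C@H]1C[C@H:5]1[CH:1]=O` is a three-membered carbon ring with two substituents on different ring carbons: a methyl group on one, and an aldehyde group on C5. C5 carries H5. C1 is the aldehyde carbon and carries H1. C5 and C1 are bonded to each other, so the two hydrogens stand on neighbouring carbons. The C5-H5 bond breaks, the C1-H1 bond breaks, and the new bond H5-H1 forms in the same step. C5-C1 rises to a double bond. The organic product `C[C@H]1C[C:5]1=[C:1]=O` keeps the three-membered ring, and C1 now has two double bonds, one to C5 and one to oxygen. The second product is `[H][H]`.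

At which level were these structures found? The saddle point and the minima on both sides were optimised at B3LYP-D3(BJ)/def2-SVP, in the gas phase. The levels B3LYP/def2-SVP, M06-2X/def2-TZVP and ωB97M-V/def2-TZVP are single points on those geometries.

An energy needs a convention, and here it is this: unless something else is named, an energy here is an electronic energy at B3LYP-D3(BJ)/def2-SVP in the gas phase, and a barrier is counted from the minimum at the reactant end of the path.

What does the step to B3LYP/def2-SVP do to the barrier? Set against B3LYP-D3(BJ)/def2-SVP, B3LYP/def2-SVP//B3LYP-D3(BJ)/def2-SVP moves the barrier, counted from the minimum at the reactant end of the path, by 0.4 kcal/mol, which counts as about the same, both in electronic energy in the gas phase.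

And the step to M06-2X/def2-TZVP? Set against B3LYP-D3(BJ)/def2-SVP, M06-2X/def2-TZVP//B3LYP-D3(BJ)/def2-SVP raises the barrier, counted from the minimum at the reactant end of the path, by 5.5 kcal/mol, both in electronic energy in the gas phase.

What remains is the step to ωB97M-V/def2-TZVP. Set against B3LYP-D3(BJ)/def2-SVP, ωB97M-V/def2-TZVP//B3LYP-D3(BJ)/def2-SVP raises the barrier, counted from the minimum at the reactant end of the path, by 4.3 kcal/mol, both in electronic energy in the gas phase.

How high, then, is the barrier itself at each of these levels? Breaking the two bonds to hydrogen in this four-membered arrangement at the saddle point comes with an 89.4 kcal/mol barrier in electronic energy above the minimum at the reactant end of the path at B3LYP-D3(BJ)/def2-SVP in the gas phase. The first single point gives an 89.8 kcal/mol barrier in electronic energy above the minimum at the reactant end of the path at B3LYP/def2-SVP//B3LYP-D3(BJ)/def2-SVP in the gas phase. The second gives a 94.9 kcal/mol barrier in electronic energy above the minimum at the reactant end of the path at M06-2X/def2-TZVP//B3LYP-D3(BJ)/def2-SVP in the gas phase. The third gives a 93.7 kcal/mol barrier in electronic energy above the minimum at the reactant end of the path at ωB97M-V/def2-TZVP//B3LYP-D3(BJ)/def2-SVP in the gas phase.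

One question is still open: what separates the two ends of the path, the reactant on one side and the two products on the other? The optimised minima show a reaction energy in electronic energy between the minima at the two ends of the path at B3LYP-D3(BJ)/def2-SVP in the gas phase that comes to 41.6 kcal/mol. The first single point gives a reaction energy in electronic energy between the minima at the two ends of the path at B3LYP/def2-SVP//B3LYP-D3(BJ)/def2-SVP in the gas phase that comes to 40.2 kcal/mol. The second gives a reaction energy in electronic energy between the minima at the two ends of the path at M06-2X/def2-TZVP//B3LYP-D3(BJ)/def2-SVP in the gas phase that comes to 42.5 kcal/mol. The third gives a reaction energy in electronic energy between the minima at the two ends of the path at ωB97M-V/def2-TZVP//B3LYP-D3(BJ)/def2-SVP in the gas phase that comes to 44.3 kcal/mol.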